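As drawn in `Fc1c(F)c(F)c(/[CH:7]=[S+:6]/[O-:8])c(F)c1F.FC(F)(F)[C:4]#[CH:9]>>Fc1c(F)c(F)c([C@H:7]2[S:6][O:8][C:4](C(F)(F)F)=[CH:9]2)c(F)c1F`, a pentafluorophenyl ring and one hydrogen sit on C7, a trifluoromethyl group sits on C4, and one hydrogen sits on C9. As drawn, from left to right, this step is a 1,3-dipolar cycloaddition of a sulfine (a thiocarbonyl oxide) to an alkyne. This sulfine has two forms, and this step starts from the one with the larger group on carbon across from the oxygen; its barrier and reaction energy count from that form alone.

The sulfine is a chain of three atoms, C7, S6 and O8, with a double bond between C7 and S6, a formal positive charge on S6 and a formal negative charge on O8. The aryl ring on C7 bears fluorine at each of its five open positions. In the alkyne, C4 and C9 share a triple bond, and C9 is the end of the carbon chain. Two bonds form: C7-C9 joins the carbon end of the sulfine to the hydrogen-bearing alkyne carbon, and O8-C4 joins the oxygen end to the alkyne carbon that holds the trifluoromethyl group. C7-S6 drops to a single bond, and C9-C4 drops to a double bond. The product as drawn is a neutral five-membered ring in which sulfur and oxygen are neighbours, with no formal charge on S6 or O8. C7 there bears four different groups, namely the aryl ring, hydrogen, S6 and C9, and the drawing gives it one configuration.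

The barriers told here are electronic energies, all at B3LYP-D3(BJ)/def2-SVP; a barrier is counted from the separated molecules; no structure was relaxed in a solvent model: each such model acts on the gas-phase geometries as they are. For this step the calculation gives a barrier of 10.3 kcal/mol in the gas phase and of 11.4 kcal/mol in a conductor-like polarizable continuum model of acetonitrile, a shift of +1.1 kcal/mol with the change of medium. Across the 695 steps counted in this class, the shift of the barrier has +3.1 kcal/mol as its median and +1.5 kcal/mol to +4.2 kcal/mol as the span of eight in ten; this step belongs to those counted and lies below that span. If a further step of this class is in question, to get the barrier in the conductor-like model of acetonitrile, add 3.1 kcal/mol to the one in the gas phase, plus or minus 1.6 kcal/mol, the farthest that the span runs from its median; no error of a continuum model is in that margin, only the spread of the shift; the margin of this class is larger than half of its median shift (1.6 kcal/mol against 3.1 kcal/mol): in eight of ten counted steps the barrier shifts the same way, by +1.5 kcal/mol at one end and +4.2 kcal/mol at the other. Taking this step as the case, 10.3 kcal/mol plus 3.1 kcal/mol is 13.4 kcal/mol, while the conductor-like model of acetonitrile gives 11.4 kcal/mol, so that 2.0 kcal/mol lies between the two, outside the margin; with nothing added the gap would be 1.1 kcal/mol: on this step the rule does worse than leaving the barrier as it is. Oxidised sulfur needs a larger basis than def2-SVP. On the same geometries the more reliable ωB97M-V/def2-TZVP gives this step a gas-phase barrier of 19.4 kcal/mol.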